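Exam question: for the step `C1COC([C:7](C2OCCO2)=[O+:3][O-:4])O1.[OH2:9]>>C1COC([C:7](C2OCCO2)([O:3][OH:4])[OH:9])O1`, which bonds change, how high is the barrier, and how do the changes run along the path?

The bonds to be made are C7-O9 and O4-H9, and the bond to be broken is O9-H9. Both O9 and H9 come from the water molecule `[OH2:9]`: O9 goes to C7 and H9 goes to O4. In the reactant `[O-:4][O+:3]=[C:7](C1OCCO1)C1OCCO1`, C7 is double-bonded to O3, O3 carries a positive formal charge, and O4, bonded to O3, carries a negative one. The C7-O3 bond drops to a single bond in the same step. The two substituents are five-membered rings, each with two oxygen atoms, and neither ring holds a bond that is drawn to change. Both rings are attached to C7 through the carbon that lies between their two oxygens. In the product `[OH:4][O:3][C:7]([OH:9])(C1OCCO1)C1OCCO1`, C7 carries O9 as a hydroxyl oxygen and O3 as the inner oxygen of a hydroperoxide group, which ends in O4 and H9, and no formal charges remain. C7 now has four single bonds.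

The step drawn here, read from left to right, is a gas-phase addition of the O-H bond of a single water or alcohol molecule across a carbonyl oxide.

Following the path takes energies and bond orders. What follows is electronic energy at B3LYP-D3(BJ)/def2-SVP in the gas phase wherever nothing else is named, with each barrier counted from the complex of the two partners. Bond orders are Wiberg bond orders in the IAO basis.

Where does the transition state lie? The transition state lies at 45% of the stretch of the path in which the bonds change. The atoms to watch are C7, O4, O9 and H9. 45% into the stretch of the path in which the bonds change, the electronic energy at B3LYP-D3(BJ)/def2-SVP in the gas phase stands at 5.9 kcal/mol above the complex of the two partners; C7-O9 is 2.01 Å long (bond order 0.34), O4-H9 is 1.49 Å long (0.25), O9-H9 is 1.06 Å long (0.63).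

How high is the climb to this saddle point? The calculation finds a barrier of 5.9 kcal/mol in electronic energy above the complex of the two partners at B3LYP-D3(BJ)/def2-SVP in the gas phase. Beside it stands a barrier of 6.3 kcal/mol in electronic energy above the complex of the two partners at ωB97M-V/def2-TZVP//B3LYP-D3(BJ)/def2-SVP in the gas phase.

How far have the bonds moved in bond order at the transition state? The three forming and breaking bonds have made 28% of their change in bond order at the transition state, on average: by that measure (under 40% early, over 60% late) it is early; where it lies on the way, in per cent of the stretch, is another measure.

H9 is the atom that passes from O9 to O4. Do O4-H9 and O9-H9 change together or one after the other? Along the path O4-H9 and O9-H9 change together. And which of these two stands further on at the transition state? At the transition state, O4-H9 and O9-H9 are about equally far along. Where does each of the three drawn bonds reach the midpoint of its change? C7-O9 reaches half of its change at 54% of the stretch of the path in which the bonds change, O4-H9 reaches half of its change at 55% of that stretch, and O9-H9 reaches half of its change at 55% of that stretch. Along the path the bonds change in one stage.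

Past the saddle point, the atoms to watch are again C7, O4, O9 and H9. 96% into the stretch of the path in which the bonds change, the electronic energy at B3LYP-D3(BJ)/def2-SVP in the gas phase stands at 30.0 kcal/mol below the complex of the two partners; C7-O9 is 1.46 Å long (bond order 0.93), O4-H9 is 0.98 Å long (0.78), O9-H9 is 1.78 Å long (0.09). At 96% of that stretch the path is not yet at its end: the energy there lies 5.6 kcal/mol above the minimum at the product end of the path. The step has a reaction energy of -35.6 kcal/mol in electronic energy between the minima at the two ends of the path at B3LYP-D3(BJ)/def2-SVP in the gas phase.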